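Notes to self on the nitrile-to-isonitrile shift of the cyano triazole. What the forecaster could see: the two drawn structures, the list of bonds that change, the level and the medium. What it could not see: any number from the calculation.

The structures, to start with. The reactant is `c1[nH]nn[c:9]1[C:6]#[N:4]` and the product is `c1[nH]nn[c:9]1[N+:4]#[C-:6]`. The cyano group hangs on ring carbon C9 through C6. In the product the same two atoms hang on C9 through N4, with a formal plus on N4 and a formal minus on C6. So C6-C9 breaks and N4-C9 forms, and the triple bond is drawn triple on both sides. The three reacting atoms C9, C6 and N4 close a ring of three at the saddle point.

Now the forecast, kept short. The forecaster pictured the cyanide unit turning side-on while C9 slides from one end of it to the other. It reasoned that C9 would be partly bonded to both ends in the bridged arrangement. The forecaster held that the isonitrile is the weaker isomer, so it expected the transition state to lean toward the product side. On the barrier, the forecaster argued that a strong carbon-carbon bond to the cyano carbon would have to give way with scant bonding in return. It thought the ring as migrating group might help through its pi system, and it expected this to take something off the climb without changing its scale. For the geometry, both partial bonds to C9 were expected to be stretched. The forecaster reasoned that the breaking bond should be the more stretched of the two, since it assumed a product-like saddle point.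

Then the calculation, geometry before energy. The saddle point is a proper one, with a single imaginary frequency of 412i cm-1. On the course of the reaction, the path has a single stage. For reference at the two ends, the calculation gives C6-C9 measuring 1.42 Å at the reactant end of the path, and for the new bond N4-C9 measuring 1.36 Å at the product end of the path. At the saddle point itself the calculation gives lengths of 1.77 Å for N4-C9 and 1.58 Å for C6-C9 at the transition state.

A word on definitions, needed from here on: charges are IAO charges and bond orders are Wiberg bond orders in the IAO basis, at B3LYP-D3(BJ)/def2-SVP. The calculation gives an N4-C9 bond order of 0.43 at the transition state and a C6-C9 bond order of 0.75. The bond inside the cyanide unit comes out with an N4-C6 bond order of 2.37. Expressed as progress, N4-C9 stands at 39% of its change in bond order, and C6-C9 stands at 32% of its change in bond order. As an average, the two forming and breaking bonds have made 35% of their change in bond order on average. What moves in the imaginary mode is worth writing down too: of the stretching of the two forming and breaking bonds in the imaginary mode, N4-C9 makes up 89%.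

Charges, for the question of how the cyanide unit and the ring share the electrons. At the start the calculation puts C6 with a charge of 0.13 e at the reactant end of the path, C9 with a charge of 0.00 e and N4 with a charge of -0.21 e. At the top of the path it finds C6 with a charge of -0.04 e at the transition state, C9 with a charge of 0.12 e and N4 with a charge of -0.14 e.

Now the energies, and the convention for them: what follows is electronic energy at ωB97M-V/def2-TZVP on geometries from B3LYP-D3(BJ)/def2-SVP in the gas phase wherever nothing else is named, with each barrier counted from the minimum at the reactant end of the path. The calculation gives a barrier of 58.0 kcal/mol in electronic energy above the minimum at the reactant end of the path at ωB97M-V/def2-TZVP//B3LYP-D3(BJ)/def2-SVP in the gas phase. Checking the other functionals, the same saddle point gives a barrier in electronic energy above the minimum at the reactant end of the path in the gas phase of 62.0 kcal/mol at B3LYP-D3(BJ)/def2-SVP, 58.6 kcal/mol at M06-2X/def2-TZVP and 58.0 kcal/mol at ωB97M-V/def2-TZVP. From end to end of the path the calculation gives a reaction energy of 20.6 kcal/mol in electronic energy between the minima at the two ends of the path at ωB97M-V/def2-TZVP//B3LYP-D3(BJ)/def2-SVP in the gas phase.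

Verdicts, guess by guess. On the height of the climb: the blind forecast of 58.0 kcal/mol for the barrier in electronic energy above the minimum at the reactant end of the path at ωB97M-V/def2-TZVP//B3LYP-D3(BJ)/def2-SVP in the gas phase came out exactly right, which counts as a hit. On where the saddle point lies along the path: the blind forecast that the transition state would be late does not hold: the transition state is early. On the forming bond: the blind forecast of 1.82 Å for N4-C9 at the transition state came out 0.05 Å too long, which counts as a hit. On the breaking bond: the forecast of 1.88 Å for C6-C9 came out 0.30 Å too long.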